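The groups on the reacting atoms can be read straight off the drawing: `C/[N+:9]([CH2-:7])=[CH:8]\C.COC(=O)C[C:6]#[CH:5]>>COC(=O)C[C:6]1=[CH:5][CH2:7][N:9](C)[C@H:8]1C`. C7 is a methylene end with the formal negative charge. N9 carries a methyl group and the formal positive charge, and C8, double-bonded to N9, bears a methyl group and one hydrogen. In the other molecule, C5 is the terminal alkyne carbon with its hydrogen, while C6 carries a methylene that leads to the ester group.

The step drawn here, read from left to right, is a 1,3-dipolar cycloaddition of an azomethine ylide to an alkyne.

Partner A is `[CH2-:7]/[N+:9](C)=[CH:8]/C`, which bears C7, C8 and N9, and partner B is `[CH:5]#[C:6]CC(=O)OC`, which bears C5 and C6.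

What has to change? Two bonds form, C7-C5 and C8-C6, and they close a five-membered ring of C5, C6, C7, C8 and N9. C8-N9 drops to a single bond, and the triple bond C6-C5 becomes a double bond.

What should the two ends do? The forecaster reasoned that the unsubstituted C7 would be the more accessible and more nucleophilic end of partner A. It reasoned that C5 would be the more open end of partner B. It expected the methyl group on C8 and the ester-bearing chain on C6 to get in the way of the other pairing. The forecaster concluded that C7-C5 would run ahead of C8-C6. It thought that the remote ester group could not activate the alkyne, and that the methyl group on C8 would add a little to the barrier.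

How far apart are the reacting carbons at the saddle point? The optimised structure has C8-C6 at 2.61 Å and C7-C5 at 2.52 Å at the transition state. The forecast of 2.42 Å for C8-C6 came out 0.19 Å too short. The forecast of 2.20 Å for C7-C5 came out 0.32 Å too short.

How far has each bond come? The bond orders are of Wiberg's kind, in the IAO basis and the charges are IAO charges, at B3LYP-D3(BJ)/def2-SVP. The calculation arrives at a C8-C6 bond order of 0.16 at the transition state and a C7-C5 bond order of 0.19. C8-C6 has covered 15% of the way to its product bond order, and C7-C5 has covered 17% of the way to its product bond order. The blind forecast that C7-C5 would be further along than C8-C6 at the transition state does not hold: at the transition state, C7-C5 and C8-C6 are about equally far along. The old framework still shows a C8-N9 bond order of 1.34 at the transition state and a C6-C5 bond order of 2.68. This is an early transition state, and on average the two forming bonds stand at 16% of their change in bond order at the transition state.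

What does it cost to bend each partner into shape? Energies enter here, and unless something else is named, barriers are counted from the complex of the two partners and given in electronic energy, in the gas phase, at ωB97M-V/def2-TZVP//B3LYP-D3(BJ)/def2-SVP. The electronic distortion energy of partner B at B3LYP-D3(BJ)/def2-SVP in the gas phase, 5.2 kcal/mol, is larger than that of partner A, 3.7 kcal/mol. Against this cost stands an electronic interaction energy of -16.4 kcal/mol between the two distorted partners at the transition state at B3LYP-D3(BJ)/def2-SVP in the gas phase.

Which partner gives electrons? Partner A has given up 0.12 e of charge at the transition state, and partner B has taken up 0.12 e of charge at the transition state. On the orbital side, the gap from the HOMO of partner A to the LUMO of partner B at B3LYP-D3(BJ)/def2-SVP, 4.0 eV, is smaller than the gap from the HOMO of partner B to the LUMO of partner A at B3LYP-D3(BJ)/def2-SVP, 7.6 eV.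

How high is the barrier? The computed path has a barrier of 2.8 kcal/mol at ωB97M-V/def2-TZVP//B3LYP-D3(BJ)/def2-SVP in the gas phase, in electronic energy, above the complex of the two partners. The blind forecast of 11.0 kcal/mol for the barrier in electronic energy above the complex of the two partners at ωB97M-V/def2-TZVP//B3LYP-D3(BJ)/def2-SVP in the gas phase came out 8.2 kcal/mol too high.

Where does the step end? The path closes at `COC(=O)CC1=CCN(C)[C@H]1C`, with a reaction energy of -82.4 kcal/mol at ωB97M-V/def2-TZVP//B3LYP-D3(BJ)/def2-SVP in the gas phase, in electronic energy, between the minima at the two ends of the path.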